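`C[C:2]#[N+:7][CH2-:4].C/[CH:3]=[N:1]/C`

Start from the drawing: C2 carries a methyl group and is triple-bonded to N7, and C4 is a methylene end on N7; in the other molecule, C3 carries a methyl group and a hydrogen, and N1 carries a methyl group. The whole step as drawn: `C[C:2]#[N+:7][CH2-:4].C/[CH:3]=[N:1]/C>>C[C:2]1=[N:7][CH2:4][N:1](C)[C@H:3]1C`. The step drawn here, read from left to right, is a 1,3-dipolar cycloaddition of a nitrile ylide to an imine. The ylide, `[CH2-:4][N+:7]#[C:2]C`, has its formal plus on N7 and its formal minus on C4. The imine, `C/[CH:3]=[N:1]/C`, has C3 and N1 joined by a double bond. The product, `C[C:2]1=[N:7][CH2:4][N:1](C)[C@H:3]1C`, is a neutral five-membered ring of two nitrogens, N1 and N7, and three carbons, C2, C3 and C4. On the product side, C2-C3 is a new bond, and so is C4-N1. C3-N1 drops to a single bond. The triple bond of the ylide appears as a double bond in the ring, with C2 and N7 as its ends. N1 ends up bonded to three carbons: its methyl group, C3 and C4. C3 is drawn as a stereocentre with one defined configuration. A reaction energy is the difference between the separate, relaxed molecules of the two sides; only the level of the energy changes: the geometries are those of B3LYP-D3(BJ)/def2-SVP; all energies are electronic energies in the gas phase. For this step the calculation gives a reaction energy of -61.9 kcal/mol at B3LYP-D3(BJ)/def2-SVP and of -56.3 kcal/mol at B3LYP-D3(BJ)/def2-TZVP: a shift of +5.6 kcal/mol. Among the 45 steps counted for this class, the same change of level shifts the reaction energy by +5.9 kcal/mol in the median, by +5.2 kcal/mol to +7.0 kcal/mol in eight of ten; among those counted, this step lies inside that span. With a further step of this class in hand, its reaction energy at B3LYP-D3(BJ)/def2-SVP plus 5.9 kcal/mol stands for the one at B3LYP-D3(BJ)/def2-TZVP, give or take 1.1 kcal/mol, as far as that span reaches from the median; it is the shift's spread that the margin measures: how near either level comes to the true value is another matter. On this step: -61.9 kcal/mol plus 5.9 kcal/mol gives -56.0 kcal/mol; the value computed at B3LYP-D3(BJ)/def2-TZVP is -56.3 kcal/mol, 0.3 kcal/mol away, inside the margin. This step's reaction energy is better taken from ωB97M-V/def2-TZVP, which on the same geometries gives -67.5 kcal/mol.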